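The forecaster could see the drawn structures, the bonds that change, the level of theory, the medium and the question asked. What it could not see was any energy, any length or any bond order from the calculation. The step as drawn is `[CH3:3][OH:4].C[C@H](OC(C)(C)C)[CH:9]=[O:7]>>[CH2:3]=[O:4].C[C@H](OC(C)(C)C)[CH2:9][OH:7]`. As drawn, from left to right, this step is an uncatalysed transfer of two hydrogens from an alcohol to a carbonyl group. Partner A is `[CH3:3][OH:4]`, which bears H4, C3, O4 and H3, and partner B is `C[C@@H]([CH:9]=[O:7])OC(C)(C)C`, which bears O7 and C9.

Which bonds are at stake? In partner A, C3 carries O4 and H3, and O4 carries H4. In partner B, C9 is joined to O7 by a double bond and also carries the carbon that bears the ether oxygen and the methyl group. Two bonds break, H3-C3 and O4-H4, and two form, H3-C9 and H4-O7. C3-O4 rises to a double bond and C9-O7 drops to a single bond. The two products are `C=O` and `C[C@@H](CO)OC(C)(C)C`.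

What would somebody expect from these structures alone? The forecaster reasoned that no metal or base was present to help, so the charge would have to reorganise within the neutral pair. It reasoned that the ether oxygen should make C9 a slightly better hydride acceptor. It expected partner A to be a poor hydride donor because the carbonyl compound it becomes would be the least stabilised of its kind. The forecaster concluded that the step should run uphill. The forecaster inferred that the saddle point should sit on the product side of the midpoint and that the transition state would be late. It expected H3 to have moved toward C9 past the midpoint and H4 to stand closer to O7 than to O4. It guessed one length for H3-C9 and one for H4-O7 to suit that picture. The forecaster judged the barrier by weighing the neutral mechanism, the slightly better acceptor and the uphill energy.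

What kind of path does the calculation find? The path runs in one stage. The saddle point between the two ends has a single imaginary frequency of 1478i cm-1.

How high is the barrier? Unless something else is named, barriers are counted from the complex of the two partners and given in electronic energy, in the gas phase, at ωB97M-V/def2-TZVP//B3LYP-D3(BJ)/def2-SVP. Counted from the separated molecules, the calculation gives a 20.4 kcal/mol barrier above the separated molecules, in electronic energy at B3LYP-D3(BJ)/def2-SVP in the gas phase. From the complex, the climb comes out as a 38.2 kcal/mol barrier above the complex of the two partners, in electronic energy at ωB97M-V/def2-TZVP//B3LYP-D3(BJ)/def2-SVP in the gas phase. The blind forecast of 42.0 kcal/mol for the barrier in electronic energy above the complex of the two partners at ωB97M-V/def2-TZVP//B3LYP-D3(BJ)/def2-SVP in the gas phase lies 3.8 kcal/mol over the calculated value. The step also carries a 6.9 kcal/mol reaction energy between the minima at the two ends of the path, in electronic energy at ωB97M-V/def2-TZVP//B3LYP-D3(BJ)/def2-SVP in the gas phase.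

What does the climb cost each partner? The electronic distortion energy of partner B at B3LYP-D3(BJ)/def2-SVP in the gas phase, 16.5 kcal/mol, is smaller than that of partner A, 48.2 kcal/mol. The saddle point also holds an electronic interaction energy of -44.2 kcal/mol between the two distorted partners at the transition state at B3LYP-D3(BJ)/def2-SVP in the gas phase.

Which frontier orbitals stand closer in energy? The gap from the HOMO of partner A to the LUMO of partner B at B3LYP-D3(BJ)/def2-SVP, 6.4 eV, is smaller than the gap from the HOMO of partner B to the LUMO of partner A at B3LYP-D3(BJ)/def2-SVP, 8.1 eV.

What do the forming bonds look like at the saddle point? Start with the hydrogen arriving on the carbonyl carbon. The optimised structure has H3-C9 at 1.34 Å at the transition state. The forecast of 1.35 Å for H3-C9 is 0.01 Å longer than the calculated value and counts as a hit. The hydrogen arriving on the carbonyl oxygen comes next. In the computed geometry this contact appears as H4-O7 at 1.18 Å. The forecast of 1.18 Å for H4-O7 is exactly the calculated value and counts as a hit.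

And the bonds that break? Partner A enters with H3-C3 at 1.11 Å at the reactant end of the path and O4-H4 at 0.98 Å. The saddle point has H3-C3 at 1.35 Å at the transition state and O4-H4 at 1.20 Å. The forming bonds finish with H3-C9 at 1.11 Å at the product end of the path and H4-O7 at 0.97 Å.

Where does the saddle point stand along the path? By bond order is meant the Wiberg bond order in the IAO basis, by charge the IAO charge, at B3LYP-D3(BJ)/def2-SVP. The bond order of H3-C9 at the transition state, 0.46, and that of H4-O7, 0.45, are about the same. The bond order of H3-C3 at the transition state, 0.47, and that of O4-H4, 0.43, are about the same. The two carbon-oxygen bonds stand with C3-O4 with a bond order of 1.34 at the transition state and C9-O7 with a bond order of 1.31. On average the four forming and breaking bonds stand at 50% of their change in bond order, and H3-C9, H4-O7, H3-C3 and O4-H4 are about equally far along at the transition state. The blind forecast that the transition state would be late does not hold: the saddle point is central.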